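`O=C1CC[N+:8](=[CH2:2])[N-:9]1.C[CH:7]=[CH2:1]>>C[C@@H:7]1[CH2:2][N:8]2CCC(=O)[N:9]2[CH2:1]1`

`O=C1CC[N+:8](=[CH2:2])[N-:9]1.CO[CH:7]=[CH2:1]>>CO[C@H:7]1[CH2:2][N:8]2CCC(=O)[N:9]2[CH2:1]1`

The two reactions drawn here belong to one class: read from left to right, each is a 1,3-dipolar cycloaddition of an azomethine imine to an alkene.

A single group separates the two structures: the alkene carries a methyl group in the methyl member and a methoxy group in the methoxy member. The alkene is propene in the methyl member and methyl vinyl ether in the methoxy member. Both members share the azomethine imine `[CH2:2]=[N+:8]1CCC(=O)[N-:9]1`, a five-membered ring of a carbonyl carbon, two methylene carbons and two adjacent nitrogen atoms, with an exocyclic methylene group on one of the nitrogen atoms. In this molecule N8 bears the formal positive charge and is doubly bonded to the methylene carbon C2, while N9 bears the formal negative charge and is bonded to the carbonyl carbon. Each alkene has a terminal methylene carbon C1, doubly bonded to C7. In both members C2-C7 forms and N9-C1 forms. C2-N8 drops to a single bond, and C7-C1 drops to a single bond. The varied group stands on C7, an atom that gains a bond. Each product is an uncharged bicycle of two five-membered rings that share a nitrogen-nitrogen bond. The new ring consists of C1, C2, C7, N8 and N9.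

One set of geometries, from B3LYP-D3(BJ)/def2-SVP, serves both kinds of energy, and the harmonic frequencies come from there too; both members' barriers are counted from the separated molecules; a gap is called only where it is larger than 1.0 kcal/mol; all barriers here come from one level, B3LYP-D3(BJ)/def2-SVP, in the gas phase; 298.15 K and 1 atm, ideal gas, are the conditions of the free energies; two freely moving molecules have become one body at the saddle point, which trades translation and rotation for vibration, and the free energy counts this trade where the electronic energy does not. The members are compared by their endo transition states, and the exo ones are left out.

In electronic energy the barrier is 7.9 kcal/mol for the methyl member and 11.0 kcal/mol for the methoxy member, a gap of 3.1 kcal/mol with the methyl member as the lower.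

In free energy one finds a barrier of 22.9 kcal/mol for the methyl member and of 25.0 kcal/mol for the methoxy member: the two lie 2.1 kcal/mol apart, and the methyl member has the lower barrier.

From electronic energy to free energy the methyl member's barrier moves by +15.0 kcal/mol and the methoxy member's by +14.0 kcal/mol; the gap between the two, counted as the methoxy member's barrier less the methyl member's, changes from +3.1 kcal/mol to +2.1 kcal/mol, by 1.0 kcal/mol.

With 94 pairs of 113 reactions of this class counted, the sizes of the moves have these medians: 15.2 kcal/mol for a barrier, 0.5 kcal/mol for a gap; for eight of ten gaps the move is 1.0 kcal/mol or less; the order that is called in electronic energy, in 63 pairs, stands in free energy in 57, is turned round in none and is too close to call in 6; this pair is among those counted.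

As for a further pair of this class, the gap in electronic energy stands for the gap in free energy, give or take 1.0 kcal/mol in eight cases of ten; the barriers themselves move at least twice as far: 15.2 kcal/mol in the median against 0.5 kcal/mol; none of these numbers says how accurate the harmonic treatment is.

Here the gap moves by 1.0 kcal/mol, which is within the allowance of 1.0 kcal/mol; the pair's order holds: the methyl member has the lower barrier in electronic energy and in free energy.

How often such an estimate holds was counted on some computed cases of the class; for further cases it may hold less often.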